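`C/[C:5](C(N)=O)=[C:1](/[OH:7])[CH2:9]C`

Two bonds carry this step: C9-C5 forms and C9-C1 breaks. The starting material is `C/[C:5](C(N)=O)=[C:1](/[OH:7])[CH2:9]C`, an enol whose hydroxyl group O7 sits on C1, with the ethyl group attached to C1 through its methylene carbon C9. C1 is drawn doubly bonded to C5, and C5 bears a methyl group and the primary amide group. The product is `[H]/[O+:7]=[C-:1]\[C:5](C)(C(N)=O)[CH2:9]C`. There the ethyl group stands on C5, which now has four carbon neighbours, while C1 keeps only O7 and C5 as heavy-atom neighbours. In the drawing C1 carries a formal negative charge and O7 a formal positive one. The bond C1-C5 drops to a single bond and C1-O7 rises to a double bond. So the ethyl group moves from one carbon to its neighbour, and the three reacting atoms C1, C5 and C9 make up a three-membered ring at the transition state.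

What does a synthetic chemist want to know about such a shift? Where do the atoms stand near the start of the bond changes, and what is the energy there? Where on the path does the transition state lie? How high is the barrier? And where on the path does each of the two carbon-carbon bonds reach its midpoint?

Two conventions are needed to read what comes next. On bonding, by bond order is meant the Wiberg bond order in the IAO basis. On energies, barriers are counted from the minimum at the reactant end of the path; unless something else is named they are given in electronic energy, in the gas phase, at B3LYP-D3(BJ)/def2-SVP.

Start near the reactant end and watch C9, the carbon that has to travel, and its distances to its two partners. The calculation gives that at 5% of the stretch of the path in which the bonds change the electronic energy at B3LYP-D3(BJ)/def2-SVP in the gas phase is 62.6 kcal/mol above the minimum at the reactant end of the path, with C9-C5 at 2.27 Å (bond order 0.04), C9-C1 at 1.65 Å (0.92).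

The next thing to look at is the top of the path, again through the two distances from C9. According to the calculation, the transition state comes at 51% of the stretch of the path in which the bonds change. In the same calculation, at 51% of the stretch of the path in which the bonds change the electronic energy at B3LYP-D3(BJ)/def2-SVP in the gas phase is 93.4 kcal/mol above the minimum at the reactant end of the path, with C9-C5 at 2.01 Å (bond order 0.46), C9-C1 at 1.97 Å (0.45).

How does this place the transition state among the bond changes? By the calculation, judged by how far the bond changes have come, the transition state is central, and the path runs in one stage.

Now the midpoint of each bond on its own. For the forming bond the calculation finds that C9-C5 is half changed at 51% of the stretch of the path in which the bonds change. For the breaking bond it finds that C9-C1 is half changed at 46% of that stretch.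

That leaves the height of the climb. The calculation gives a 93.4 kcal/mol barrier in electronic energy above the minimum at the reactant end of the path at B3LYP-D3(BJ)/def2-SVP in the gas phase. With the energy taken again on the same geometry, it gives a 90.7 kcal/mol barrier in electronic energy above the minimum at the reactant end of the path at ωB97M-V/def2-TZVP//B3LYP-D3(BJ)/def2-SVP in the gas phase.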